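`Fc1cccc([N:3]=[N+:2]=[N-:6])c1.C[C:9]#[C:5]Br`

The azide nitrogen N3 carries a fluorophenyl ring, with the fluorine meta to the ring carbon that bears N3, while C9 and C5, the two ends of the carbon-carbon triple bond, carry a methyl group and a bromine atom: `Fc1cccc([N:3]=[N+:2]=[N-:6])c1.C[C:9]#[C:5]Br>>C[c:9]1[n:3](-c2cccc(F)c2)[n:2][n:6][c:5]1Br`. The azide group is a chain of three nitrogens, N3, N2 and N6, and N3 alone is bound to carbon. As drawn, N2 carries a formal positive charge and N6 a formal negative one. The aryl ring is a six-membered ring that carries the fluorine and the azide group, and none of its atoms is among the labelled ones. The two ends of the azide chain are N3 and N6, and the alkyne also has two different ends, so two orientations can be drawn for the pairing of the two molecules. In the orientation of this step, N3 bonds to C9 and N6 bonds to C5. The new bonds are N3-C9 and N6-C5, and no bond breaks. The product holds a five-membered ring of three nitrogens and two carbons. Around that ring, N3 is bonded to N2 and C9, N2 to N6, N6 to C5, and C5 to C9. The methyl group on C9 therefore stands next to the aryl group on N3, and the bromine on C5 stands next to N6, which bears no substituent. Every atom of both reactants is present in the product, and the drawn product has no formal charges. How high is the barrier of this step? No structure was relaxed in a solvent: each number there rests on single points at the gas-phase geometries and is set against the gas phase; energies are electronic, at B3LYP-D3(BJ)/def2-SVP, the barrier counted from the complex of the two partners; 0.5 kcal/mol or less counts as about the same. The calculation gives the step a barrier of 22.7 kcal/mol in the gas phase. The conductor-like model raises the barrier by 0.1 kcal/mol in acetonitrile and raises it by 0.1 kcal/mol in toluene: both count as about the same as in the gas phase. SMD lowers the barrier by 0.9 kcal/mol in acetonitrile and lowers it by 1.1 kcal/mol in toluene. Between the conductor-like model and SMD the barrier differs most for toluene: by 1.2 kcal/mol, SMD's being the lower. By charge is meant the IAO charge. The labelled atoms are N3, N2 and N6 of the azide group and C9 and C5 of the alkyne; at them N3-C9 and N6-C5 form, and N3-N2, N2-N6 and C9-C5 are the existing bonds that change in order, all becoming aromatic. Signs aside, the labelled atoms bear 0.29 e less charge at the transition state than at the reactant end of the path. Of every 100 steps computed alike whose labelled atoms bear over 0.10 e less charge, signs aside, at the transition state, acetonitrile in the conductor-like model lowers the barrier in 31, leaves it about the same in 36 and raises it in 33: this step is one of the 36 with about the same barrier; in SMD acetonitrile lowers this step's barrier.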